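The bonds to make and break come from this drawing: `Cl[C:4]([CH:8]=[CH2:1])=[CH2:2].CO/[CH:6]=[CH:9]/C#N>>CO[C@H:6]1[CH2:2][C:4](Cl)=[CH:8][CH2:1][C@@H:9]1C#N`. C1-C9 forms. C2-C6 forms. Nothing breaks outright. C1-C8 drops to a single bond. C4-C2 drops to a single bond. C9-C6 drops to a single bond. C8-C4 rises to a double bond. C4 keeps its chlorine, C6 keeps its methoxy group and C9 keeps its cyano group. The new ring has six atoms: C6, C2, C4, C8, C1 and C9. As drawn, from left to right, this step is a Diels-Alder reaction. The saddle point I want is the endo one, with the cyano group as reference.

Now I fix my questions. How high is that saddle point above the two separate molecules? Does one number cover it? What happens to that number as I change the kind of energy?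

I need a convention before any number. Here the level is ωB97M-V/def2-TZVP//B3LYP-D3(BJ)/def2-SVP in the gas phase, energies are told in electronic energy and a barrier is measured from the separated molecules, save where something else is named. I start from the bare electronic energy. The climb comes out as a 25.1 kcal/mol barrier at ωB97M-V/def2-TZVP//B3LYP-D3(BJ)/def2-SVP in the gas phase, in electronic energy, above the separated molecules.

Now I add zero-point energy to each point. This correction gives a 26.1 kcal/mol barrier at ωB97M-V/def2-TZVP//B3LYP-D3(BJ)/def2-SVP in the gas phase, in electronic energy with zero-point energy, above the separated molecules. Thermal terms come next, so I move to enthalpy. Enthalpy gives a 25.5 kcal/mol barrier at ωB97M-V/def2-TZVP//B3LYP-D3(BJ)/def2-SVP in the gas phase, in enthalpy, above the separated molecules.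

Then comes free energy, with every mode harmonic and a pressure reference. The calculation puts this value at a 38.8 kcal/mol barrier at ωB97M-V/def2-TZVP//B3LYP-D3(BJ)/def2-SVP in the gas phase, in free energy (harmonic, 1 atm), above the separated molecules. Going from electronic energy to free energy (harmonic, 1 atm) at B3LYP-D3(BJ)/def2-SVP in the gas phase raises the barrier, counted from the separated molecules, by 13.7 kcal/mol. Next I change the treatment of the low modes and keep the pressure reference. I get a 39.5 kcal/mol barrier at ωB97M-V/def2-TZVP//B3LYP-D3(BJ)/def2-SVP in the gas phase, in free energy (low modes after Grimme, 1 atm), above the separated molecules.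

One choice is left, and I take it now. For dissolved molecules, the standard state is the reference concentration at which every species is counted in the free energy, a unit molarity. Harmonic modes on that footing give a 36.9 kcal/mol barrier at ωB97M-V/def2-TZVP//B3LYP-D3(BJ)/def2-SVP in the gas phase, in free energy (harmonic, 1 M), above the separated molecules. With the Grimme treatment, I land on a 37.6 kcal/mol barrier at ωB97M-V/def2-TZVP//B3LYP-D3(BJ)/def2-SVP in the gas phase, in free energy (low modes after Grimme, 1 M), above the separated molecules. Going from electronic energy to free energy (low modes after Grimme, 1 M) at B3LYP-D3(BJ)/def2-SVP in the gas phase raises the barrier, counted from the separated molecules, by 12.5 kcal/mol.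

Where does the step lead? The path ends with a reaction energy of -36.4 kcal/mol at B3LYP-D3(BJ)/def2-SVP in the gas phase, in electronic energy, between the minima at the two ends of the path. The step has a reaction energy of -41.0 kcal/mol at ωB97M-V/def2-TZVP//B3LYP-D3(BJ)/def2-SVP in the gas phase, in electronic energy, between the minima at the two ends of the path.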